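Bonds to sort out in `CC[CH:4]=[N+:9]=[N-:8].C[C:2]#[C:6]CC#N>>CC[C@H:4]1[N:9]=[N:8][C:6](CC#N)=[C:2]1C`: C4-C2 and N8-C6 have to be made, and no bond breaks outright. The step drawn here, read from left to right, is a 1,3-dipolar cycloaddition of a diazo compound to an alkyne. The diazo compound `CC[CH:4]=[N+:9]=[N-:8]` is a three-atom chain, C4, N9, N8, drawn with a C4-N9 double bond and an N9-N8 double bond. N9 carries the formal plus charge, and N8, the terminal nitrogen, carries the formal minus charge. C4 holds one hydrogen and an ethyl group. The alkyne `C[C:2]#[C:6]CC#N` is an open-chain nitrile with its triple bond between C2 and C6. C2 carries a methyl group; C6 carries a methylene with the cyano group on it. The product side is one molecule, `CC[C@H:4]1[N:9]=[N:8][C:6](CC#N)=[C:2]1C`, a neutral five-membered ring with the atom sequence C4, N9, N8, C6, C2. C4-C2 joins the diazo carbon to the methyl-bearing alkyne carbon, and N8-C6 joins the terminal nitrogen to the other alkyne carbon. C4-N9 drops to a single bond. C2-C6 is a double bond in the ring. C4 is a stereocentre in the product, drawn as one enantiomer, bonded to N9, C2, the ethyl group and its hydrogen.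

A reaction energy is the difference between the separate, relaxed molecules of the two sides; both levels are run on one set of geometries, from B3LYP-D3(BJ)/def2-SVP; all energies are electronic energies in the gas phase. From M06-2X/def2-TZVP to ωB97M-V/def2-TZVP this step's reaction energy goes from -55.3 kcal/mol to -60.6 kcal/mol, a shift of -5.3 kcal/mol. Over 479 counted steps of this class, the median shift is -5.3 kcal/mol, with eight of ten between -6.2 kcal/mol and -4.4 kcal/mol; this step, one of those counted, lies inside that span. On a further step of the class, the reaction energy at ωB97M-V/def2-TZVP is estimated as the one at M06-2X/def2-TZVP less 5.3 kcal/mol, give or take 0.9 kcal/mol, as far as that span reaches from the median; the margin tells how well the one level can stand in for the other in this class, not how accurate either is. On this step -55.3 kcal/mol less 5.3 kcal/mol gives -60.6 kcal/mol, which is the value computed at ωB97M-V/def2-TZVP to the tenth.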